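`[CH2:8]=[N+:1]=[N-:3].[CH2:6]=[S:5]`

The ring in which the bonds change has five atoms, C8, N1, N3, C6 and S5, and they come from the two molecules of this reaction: `[CH2:8]=[N+:1]=[N-:3].[CH2:6]=[S:5]>>[CH2:8]1[N:1]=[N:3][CH2:6][S:5]1`. As drawn, from left to right, this step is a 1,3-dipolar cycloaddition of a diazo compound to a thiocarbonyl group. The diazo compound `[CH2:8]=[N+:1]=[N-:3]` is diazomethane, a chain that runs from carbon C8 through the middle nitrogen N1, which bears the formal positive charge, to the end nitrogen N3, which bears the formal negative charge. The thiocarbonyl partner `[CH2:6]=[S:5]` is thioformaldehyde, with a double bond between C6 and S5. On the right stands one neutral molecule, `[CH2:8]1[N:1]=[N:3][CH2:6][S:5]1`, a five-membered ring of one sulfur, two adjacent nitrogens and two methylene carbons. Two bonds are new on the product side: C8-S5 forms, joining the diazo carbon to sulfur, and N3-C6 forms, joining the end nitrogen to the thiocarbonyl carbon. No bond is lost outright. C8-N1 drops to a single bond, and S5-C6 drops to a single bond. The formal charges on N1 and N3 are gone in the product. C8 and C6 each carry hydrogen alone, with no substituent on either carbon. Geometries, harmonic frequencies and energies are all computed at B3LYP-D3(BJ)/def2-SVP in the gas phase; in this class two molecules become one; both reaction energies are differences between the separate, relaxed molecules of the two sides, product side less reactant side; 298.15 K, every species an ideal gas at 1 atm. For this step the calculation gives a reaction energy of -35.7 kcal/mol in electronic energy and of -19.2 kcal/mol in free energy: its correction is +16.5 kcal/mol. The entropy term alone comes to +12.7 kcal/mol: the product is one molecule where two moved and turned freely, and that motion is now vibration; beside the entropy term stands +3.8 kcal/mol of zero-point energy and thermal enthalpy. Whatever the class, over 22,021 computed steps in which two molecules become one, the largest with 28 non-hydrogen atoms, the corrections have their median at +18.1 kcal/mol; +16.1 kcal/mol to +19.7 kcal/mol holds four in five; for a similar step of a class not counted here: add 18.1 kcal/mol to its electronic reaction energy; margin 2.0 kcal/mol. That margin comes from the classes counted, most of them cycloadditions, and does not hold for every class: many steps that join two molecules add only about 15 kcal/mol. For the 71 steps counted in this class alone the correction has a median of +17.6 kcal/mol and spans +16.5 kcal/mol to +18.5 kcal/mol in four cases of five; this step's own correction lies at the lower end of that range. With the class known, add 17.6 kcal/mol to a further step's electronic reaction energy to get the one in free energy, with a margin of 1.1 kcal/mol, that range's farthest reach from its median; neither margin says how accurate a reaction energy is at this level: each measures the spread of the correction. Worked on this step, the rule by the count of molecules gives -17.6 kcal/mol; computed: -19.2 kcal/mol; 1.6 kcal/mol apart, inside the count's margin of 2.0 kcal/mol. The class's rule yields -35.7 kcal/mol plus 17.6 kcal/mol, that is -18.1 kcal/mol, and leaves 1.1 kcal/mol to the computed -19.2 kcal/mol: inside the class's margin of 1.1 kcal/mol; here the class's rule comes nearer.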